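What barrier does the calculation give for the step `C[CH:9](C)[NH:2][C:4](N)=O>>C[C:9](C)=[NH:2].N[CH:4]=O`, and where does this step stand in its class? The bond to be made is C4-H9, and the bonds to be broken are C9-H9 and N2-C4; C9-N2 rises to a double bond. A class means here the same pattern of bonds that form, break or change their order, between the same elements; its members are steps of two public data sets, computed anew.

The reactant `CC(C)NC(N)=O` is isopropylurea, a neutral open-chain molecule, and with its labels it reads `C[CH:9](C)[NH:2][C:4](N)=O`. C4 is the carbonyl carbon of the urea: it carries a doubly bonded oxygen, an unsubstituted amino group and N2. N2 is the substituted nitrogen of the urea: it bears one hydrogen and links C4 to C9. C9 is the carbon of the isopropyl group that is attached to nitrogen: it bears two methyl groups, N2 and H9, and H9 is the sole hydrogen on C9. Of the two carbon-nitrogen links at C4, N2-C4 is the one that breaks, and the amino group stays on C4. H9 passes from C9 to C4, and at the saddle point the reacting atoms C9, H9, C4 and N2 form a ring of four atoms. The doubly bonded oxygen, the two methyl groups and the hydrogen on N2 take part in no drawn change.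

One molecule gives two. N2 goes with C9 into `C[C:9](C)=[NH:2]`, the imine of acetone, where C9 now bears a double bond to N2. The amino group goes with C4 into `N[CH:4]=O`, formamide, where C4 now bears the former H9.

Gas phase, electronic energies, barriers from the minimum at the reactant end of the path; the geometries come from B3LYP-D3(BJ)/def2-SVP.

From M06-2X/def2-TZVP to ωB97M-V/def2-TZVP this step's barrier goes from 91.5 kcal/mol to 90.3 kcal/mol: by -1.2 kcal/mol. For that change the class's median is -1.1 kcal/mol over 86 steps computed alike; eight of ten lie between -2.0 kcal/mol and -0.3 kcal/mol; this step lies inside that span. A next step of this class computed alike: its barrier at M06-2X/def2-TZVP plus the class's median, give or take 0.9 kcal/mol, is what to expect at ωB97M-V/def2-TZVP: it held in eight of ten or more of these steps. This step's own sum, 90.4 kcal/mol, misses its barrier at ωB97M-V/def2-TZVP by 0.1 kcal/mol: within the allowance; without the median added the miss is 1.2 kcal/mol; this step is one of the 86 steps counted.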